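`C[N+:6]([C-:8](c1ccc(Br)cc1)[CH:4]=[CH2:7])=[CH2:2]>>C[N:6]1[C:8](c2ccc(Br)cc2)=[CH:4][CH2:7][CH2:2]1`

`C[N+:6]([C-:8](c1ccccc1F)[CH:4]=[CH2:7])=[CH2:2]>>C[N:6]1[C:8](c2ccccc2F)=[CH:4][CH2:7][CH2:2]1`

As drawn, from left to right, either reaction is a 1,5-electrocyclisation of a C-vinyl azomethine ylide.

Same in the 4-bromophenyl member and the 2-fluorophenyl member: the reacting skeleton. Each starts as an open-chain ylide. N6 carries a methyl group and the formal plus charge, and it is double-bonded to the methylene end C2. N6 is also bonded to C8, which has the formal minus charge and carries the aryl ring. C8 is bonded to C4, and C4 is double-bonded to the terminal methylene C7, so the chain runs C2, N6, C8, C4, C7.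

Bond changes, identical for both members: C2-C7 forms and closes the chain, and no bond breaks as drawn. N6-C2 drops to a single bond, C4-C7 drops to a single bond, and C8-C4 rises to a double bond.

The one group that changes is the aryl group on C8: 4-bromophenyl in one member, 2-fluorophenyl in the other. C8 is neither end of the new bond; it stands two bonds from C2 through N6 and two bonds from C7 through C4. The halogens sit further off on the aryl ring, bromine para and fluorine ortho to the ring carbon bonded to C8.

The products are neutral five-membered rings made of N6, C2, C7, C4 and C8, with the aryl group still on C8.

Every barrier below is computed at B3LYP-D3(BJ)/def2-SVP in the gas phase; the two barriers have the same kind of zero: the reactant at its lowest located minimum; two barriers that lie 1.0 kcal/mol or less apart count as too close to call; no structure is optimised anew for the other kind of energy: geometries and harmonic frequencies are those of B3LYP-D3(BJ)/def2-SVP; for the free energies every molecule counts as an ideal gas at 1 atm and 298.15 K.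

The 4-bromophenyl member's barrier stands at 10.8 kcal/mol and the 2-fluorophenyl member's at 12.0 kcal/mol in electronic energy; between the two lies a gap of 1.2 kcal/mol, the 4-bromophenyl member being the lower.

In free energy, the 4-bromophenyl member has a barrier of 10.5 kcal/mol and the 2-fluorophenyl member one of 11.7 kcal/mol: the two lie 1.2 kcal/mol apart, and the 4-bromophenyl member has the lower barrier.

Between electronic energy and free energy the two barriers move by -0.3 kcal/mol (the 4-bromophenyl member) and -0.3 kcal/mol (the 2-fluorophenyl member); the gap, the 2-fluorophenyl member's barrier less the 4-bromophenyl member's, stays at +1.2 kcal/mol: unchanged to the tenth.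

Across 123 counted pairs of 79 reactions in this class, a gap moves by 0.3 kcal/mol in the median where a barrier moves by 0.3 kcal/mol (sizes alone), and by 0.6 kcal/mol or less in eight pairs of ten; counted over the 61 pairs whose gap is called in electronic energy: the same order in free energy in 58, the other order in none, too close to call in 3; this pair is one of those counted.

As for a further pair of this class, the gap in free energy is usually found within 0.6 kcal/mol of the gap in electronic energy; a barrier's own median move, 0.3 kcal/mol, does not exceed a gap's 0.3 kcal/mol; these numbers leave aside how near the harmonic treatment comes to the truth.

This pair's gap moves by 0.0 kcal/mol, within the allowance of 0.6 kcal/mol; the pair's order holds: the 4-bromophenyl member has the lower barrier in electronic energy and in free energy.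

How often such an estimate holds was counted on some computed cases of the class; for further cases it may hold less often.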